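The groups on and next to the reacting atoms can be read off the drawn reaction: `O=C1CC[N+:9](=[CH2:7])[N-:4]1.COC(=O)C[C:5]#[CH:6]>>COC(=O)C[C:5]1=[CH:6][N:4]2C(=O)CC[N:9]2[CH2:7]1`. The step drawn here, read from left to right, is a 1,3-dipolar cycloaddition of an azomethine imine to an alkyne.

The first reactant is a five-membered ring built from two adjacent nitrogen atoms, a carbonyl carbon and two methylene carbons. N9 carries the formal positive charge and a double bond to the exocyclic methylene carbon C7. N4 carries the formal negative charge and is bonded to the carbonyl carbon. The second reactant is a terminal alkyne: C6 bears a hydrogen, and C5 bears a methylene group that links it to a methyl ester. On the product side stands one neutral molecule, a bicycle of two five-membered rings that share a nitrogen-nitrogen bond. C7-C5 forms, joining the methylene end of the first reactant to the substituted alkyne carbon. N4-C6 forms, joining the anionic nitrogen to the terminal alkyne carbon. No connection between atoms is gone on the product side. C7-N9 drops to a single bond, and the formal charges on N9 and N4 are gone. C5-C6 drops to a double bond. In the product, C7 is a ring methylene carbon between N9 and C5, and N4 is bonded to N9, C6 and the carbonyl carbon.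

Both levels are run on one set of geometries, from B3LYP-D3(BJ)/def2-SVP; a reaction energy is the difference between the separate, relaxed molecules of the two sides; electronic energies in the gas phase are used throughout. From B3LYP/def2-SVP to B3LYP-D3(BJ)/def2-SVP this step's reaction energy goes from -56.2 kcal/mol to -63.0 kcal/mol; the shift is -6.8 kcal/mol. Within the class, over 137 counted steps, the shift has a median of -7.9 kcal/mol, eight of ten from -9.4 kcal/mol to -6.8 kcal/mol; this step, one of those counted, lies at the upper end of that span. For a further step in this class, its reaction energy at B3LYP/def2-SVP less 7.9 kcal/mol stands for the one at B3LYP-D3(BJ)/def2-SVP, give or take 1.5 kcal/mol, as far as that span reaches from the median; the margin tells how well the one level can stand in for the other in this class, not how accurate either is. On this step: -56.2 kcal/mol less 7.9 kcal/mol gives -64.1 kcal/mol; the calculation at B3LYP-D3(BJ)/def2-SVP has -63.0 kcal/mol; the two values lie 1.1 kcal/mol apart, inside the margin.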